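`C[C:7]([CH:1]=[CH2:4])=[CH2:2].c1ccc([CH:6]=[S:9])cc1`

The ring in which the bonds change holds six atoms, C2, C7, C1, C4, S9 and C6, and the drawn reaction shows them all: `C[C:7]([CH:1]=[CH2:4])=[CH2:2].c1ccc([CH:6]=[S:9])cc1>>C[C:7]1=[CH:1][CH2:4][S:9][C@H:6](c2ccccc2)[CH2:2]1`. As drawn, from left to right, this step is a hetero-Diels-Alder reaction of a diene with a thiocarbonyl compound. Partner A is `[CH2:4]=[CH:1][C:7](=[CH2:2])C`, which bears C1, C2, C4 and C7, and partner B is `[S:9]=[CH:6]c1ccccc1`, which bears C6 and S9.

Read the labels with care. C2 and C4 are the two methylene ends of partner A, and C7 carries a methyl group. C6 carries a phenyl ring and a hydrogen, and it is doubly bonded to S9. Two bonds form: C2-C6 is a new bond on one side of the ring, C4-S9 a new bond on the other. C6-S9 drops to a single bond, C2-C7 and C1-C4 each drop to a single bond, and C7-C1 rises to a double bond. That much the structures settle. They leave several things open. How far has each new bond come at the saddle point? Which partner gives electrons? What does the bending of each partner cost, and how high is the barrier?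

Begin with the geometry. Is there a real saddle point to talk about? The calculation finds an exo transition state with a single imaginary frequency of 371i cm-1. What separates the atoms that must bond? The optimised structure has lengths of 2.32 Å for C2-C6 and 2.39 Å for C4-S9 at the transition state. The finished ring has a C2-C6 distance of 1.55 Å at the product end of the path and a C4-S9 distance of 1.85 Å.

Bonding needs its own measure. Here the charges are IAO charges and the bond orders are of Wiberg's kind, in the IAO basis, at B3LYP-D3(BJ)/def2-SVP. The bond order of C2-C6 at the transition state, 0.33, is smaller than that of C4-S9, 0.41. Measured against the product, C2-C6 has covered 33% of the way to its product bond order at the transition state, and C4-S9 has covered 43% of the way to its product bond order. On average the two forming bonds stand at 38% of their change in bond order, and the calculation reports a synchronicity of 0.88 at the transition state. Where on the path does that place the structure? This is an early transition state, and the path has a single stage. What of the bonds already present in the two molecules? The saddle point has a C6-S9 bond order of 1.46 at the transition state and a C7-C1 bond order of 1.32.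

Now the electrons, and with them the energies. Unless the sentence names something else, read every energy as free energy (harmonic, 1 atm) at ωB97M-V/def2-TZVP on geometries from B3LYP-D3(BJ)/def2-SVP in the gas phase and every barrier as measured from the separated molecules. Which pairing of frontier orbitals lies closer? The gap from the HOMO of partner A to the LUMO of partner B at B3LYP-D3(BJ)/def2-SVP, 3.7 eV, is smaller than the gap from the HOMO of partner B to the LUMO of partner A at B3LYP-D3(BJ)/def2-SVP, 5.2 eV. Does charge move that way? Partner A has given up 0.14 e of charge at the transition state, and partner B has taken up 0.14 e of charge at the transition state.

What does it cost to bend each partner into shape, and what comes back once they interact? The 17.0 kcal/mol of electronic energy to distort partner A, the 5.0 kcal/mol of electronic energy to distort partner B and the electronic interaction energy of -17.2 kcal/mol between them add up to the barrier of 4.8 kcal/mol in electronic energy above the separated molecules at B3LYP-D3(BJ)/def2-SVP in the gas phase.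

How high is the barrier once free energy is counted? The calculation arrives at a 24.0 kcal/mol barrier at ωB97M-V/def2-TZVP//B3LYP-D3(BJ)/def2-SVP in the gas phase, in free energy (harmonic, 1 atm), above the separated molecules. Where does the step end? The computed step ends with a -23.1 kcal/mol reaction energy at ωB97M-V/def2-TZVP//B3LYP-D3(BJ)/def2-SVP in the gas phase, in free energy (harmonic, 1 atm), between the separate, relaxed molecules of the two sides.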